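`O=[S@:7]1[CH2:9][C:6](Oc2ccccc2)=[CH:5][CH2:4][O:8]1`

A phenoxy group on C6, methylene carbons at C9 and C4, a doubly bonded oxygen on S7: these are what stand on the reacting atoms in `O=[S@:7]1[CH2:9][C:6](Oc2ccccc2)=[CH:5][CH2:4][O:8]1>>O=[S:7]=[O:8].c1ccc(O[C:6](=[CH2:9])[CH:5]=[CH2:4])cc1`. The step drawn here, read from left to right, is a retro-hetero-Diels-Alder loss of sulfur dioxide from a sultine to a diene.

Start with the left side, `O=[S@:7]1[CH2:9][C:6](Oc2ccccc2)=[CH:5][CH2:4][O:8]1`. The ring has six members, and going round it they are S7, C9, C6, C5, C4, O8. S7 is a stereocentre, bonded to C9, to the ring oxygen O8 and to the oxygen outside the ring. That outer oxygen carries no label, and none of its bonds is on the list of changes. The ring's one carbon-carbon double bond is C6-C5. C6 bears the phenoxy group through its oxygen, and the phenyl ring sits at the far side of that oxygen, outside the reacting atoms. C5 bears one hydrogen, and C4 and C9 bear two each. C4 is joined to O8 and C9 is joined to S7, which puts the sulfur and its two oxygens on one side of the ring and the four carbons on the other.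

Now the changes. Two bonds break: C9-S7 and C4-O8, the two ring bonds that link the carbons to the sulfur unit. C9-C6 rises to a double bond. C5-C4 rises to a double bond. C6-C5 drops to a single bond. O8-S7 rises to a double bond. What is new on the right: `O=[S:7]=[O:8]`, with S7 doubly bonded to both its oxygens, and the open chain `[CH2:4]=[CH:5][C:6](=[CH2:9])Oc1ccccc1`, with methylene ends at C9 and C4 and the phenoxy group on C6. At the saddle point of this step the reacting atoms form a ring of six atoms, and the transition state is endo.

Barriers from the reactant at its lowest located minimum, in electronic energy, in the gas phase, on geometries optimised at B3LYP-D3(BJ)/def2-SVP. At B3LYP-D3(BJ)/def2-SVP this step's barrier is 17.7 kcal/mol, at B3LYP-D3(BJ)/def2-TZVP 12.6 kcal/mol: a move by -5.1 kcal/mol. Eight of ten of the 105 steps of its class computed alike show a move between -5.3 kcal/mol and -3.3 kcal/mol, with a median of -4.7 kcal/mol: this step lies inside that span. In eight of ten or more of these steps the class's median, added to the barrier at B3LYP-D3(BJ)/def2-SVP, gave the barrier at B3LYP-D3(BJ)/def2-TZVP to within 1.4 kcal/mol: on a next step of the class computed alike allow for that much. For this step too the sum came within the allowance: 13.0 kcal/mol, 0.4 kcal/mol from its barrier at B3LYP-D3(BJ)/def2-TZVP; taken as it is, the barrier at B3LYP-D3(BJ)/def2-SVP misses that at B3LYP-D3(BJ)/def2-TZVP by 5.1 kcal/mol; this step is one of the 105 steps counted.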